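`c1ccc([N+:8](=[CH2:3])[O-:9])cc1.COC[C:6]#[CH:1]`

The bonds of this step change in a ring of five atoms: C3, N8 and O9 from one reactant, C1 and C6 from the other, as drawn in `c1ccc([N+:8](=[CH2:3])[O-:9])cc1.COC[C:6]#[CH:1]>>COC[C:6]1=[CH:1][CH2:3][N:8](c2ccccc2)[O:9]1`. The step drawn here, read from left to right, is a 1,3-dipolar cycloaddition of a nitrone to an alkyne.

The nitrone `c1ccc([N+:8](=[CH2:3])[O-:9])cc1` carries a phenyl ring on N8, a formal positive charge on N8 and a formal negative charge on O9, and its methylene end, C3, is double-bonded to N8. The alkyne `COC[C:6]#[CH:1]` has a terminal carbon, C1, which bears one hydrogen, and an inner carbon, C6, which bears the methoxymethyl group; C1 and C6 share a triple bond. C3, N8 and O9 make a chain of three atoms with C3 and O9 at its ends, and C1 and C6 are the two ends of the triple bond. Joining end to end closes the ring, so two bonds form: C3-C1 and O9-C6. C3 thus bonds to the terminal carbon, and O9 bonds to the carbon with the methoxymethyl group. In the product `COC[C:6]1=[CH:1][CH2:3][N:8](c2ccccc2)[O:9]1`, N8 and O9 carry no formal charge. C3-N8 drops to a single bond, and C1-C6 drops to a double bond. The methoxymethyl group stays on C6 and the phenyl ring stays on N8.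

For the path from the reactant end to the product end, the level is B3LYP-D3(BJ)/def2-SVP in the gas phase, the energies are given in electronic energy and a barrier is counted from the complex of the two partners, unless something else is named. Bond orders are Wiberg bond orders in the IAO basis.

Where does the transition state lie in the stretch in which C3-C1 and O9-C6 form? In the calculation, 36% of the stretch of the path in which the bonds change lies before the transition state. The pairs to look at there are C3 with C1 and O9 with C6: at 36% of the stretch of the path in which the bonds change, the electronic energy at B3LYP-D3(BJ)/def2-SVP in the gas phase is 9.5 kcal/mol above the complex of the two partners, with C3-C1 at 2.18 Å (bond order 0.34), O9-C6 at 2.24 Å (0.24).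

Between the reactants and the ring lies a barrier. How high is it? The calculation gives a barrier of 9.5 kcal/mol in electronic energy above the complex of the two partners at B3LYP-D3(BJ)/def2-SVP in the gas phase. Beside it stands a barrier of 13.3 kcal/mol in electronic energy above the complex of the two partners at ωB97M-V/def2-TZVP//B3LYP-D3(BJ)/def2-SVP in the gas phase.

How far along is the step at the transition state? Early or late is judged here by the bond orders: on average the two forming bonds have come 28% of their way at the transition state (early under 40%, late over 60%), which makes it early; the place on the way, in per cent of the stretch, is a second measure. The path has a single stage.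

Then C3-C1 and O9-C6 are the bonds to look at again: at 97% of the stretch of the path in which the bonds change, the electronic energy at B3LYP-D3(BJ)/def2-SVP in the gas phase is 37.5 kcal/mol below the complex of the two partners, with C3-C1 at 1.54 Å (bond order 0.98), O9-C6 at 1.48 Å (0.94). The point at 97% of that stretch is not the path's end: its energy stands 12.4 kcal/mol above the minimum at the product end of the path. For this step the calculation finds a -49.9 kcal/mol reaction energy in electronic energy between the minima at the two ends of the path at B3LYP-D3(BJ)/def2-SVP in the gas phase.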